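`CC(=O)O/[CH:1]=[CH:7]/[CH2:4][O:5][C:9]#[N:8]`

Look first at the ring of atoms in which the bonds change: C1, C7, C4, O5, C9 and N8, a ring of six reacting atoms at the saddle point. You can trace it in the labelled starting material `CC(=O)O/[CH:1]=[CH:7]/[CH2:4][O:5][C:9]#[N:8]`. C1 carries the acetoxy group and is doubly bonded to C7. C7 is joined to the methylene carbon C4, C4 to O5, and O5 to the cyanate carbon C9, which ends in N8.

What has to happen to reach `CC(=O)O[C@@H:1]([CH:7]=[CH2:4])[N:8]=[C:9]=[O:5]`? N8-C1 forms and O5-C4 breaks. Inside the chain, C7-C1 drops to a single bond and C4-C7 rises to a double bond. In the cyanate part, N8-C9 drops to a double bond and C9-O5 rises to a double bond, so you end with an isocyanate group on C1 and a vinyl group beside it. C1 now holds four different partners and is a stereocentre.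

The saddle point and the minima on both sides of it were optimised at B3LYP-D3(BJ)/def2-SVP; every other level you are about to meet is a single point on those structures. Two questions are open. How high is the barrier at the geometry's own level? And how far does the number differ once you hand the same structures to another level?

Before any energy, the convention: what follows is electronic energy at B3LYP-D3(BJ)/def2-SVP in the gas phase wherever nothing else is named, with each barrier counted from the reactant at its lowest located minimum.

Now the barriers, level by level. For this rearrangement, the barrier in electronic energy above the reactant at its lowest located minimum in the gas phase, always with the saddle point and the minima on both sides as optimised at B3LYP-D3(BJ)/def2-SVP, comes to 11.2 kcal/mol at B3LYP-D3(BJ)/def2-SVP, 9.3 kcal/mol at B3LYP-D3(BJ)/def2-TZVP, 17.6 kcal/mol at M06-2X/def2-TZVP, 14.5 kcal/mol at PBE0-D3(BJ)/def2-SVP, 15.0 kcal/mol at ωB97M-V/def2-TZVP and 15.4 kcal/mol at ωB97X-D/def2-TZVP.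

And the reaction energy at the geometry's own level? Here the calculation finds a reaction energy in electronic energy between the separate, relaxed molecules of the two sides at B3LYP-D3(BJ)/def2-SVP in the gas phase that comes to -30.5 kcal/mol.

Now you can take the shifts against the geometry's own level, in the same order of levels. To begin, set against B3LYP-D3(BJ)/def2-SVP, B3LYP-D3(BJ)/def2-TZVP//B3LYP-D3(BJ)/def2-SVP lowers the barrier, counted from the reactant at its lowest located minimum, by 2.0 kcal/mol, both in electronic energy in the gas phase. Next, set against B3LYP-D3(BJ)/def2-SVP, M06-2X/def2-TZVP//B3LYP-D3(BJ)/def2-SVP raises the barrier, counted from the reactant at its lowest located minimum, by 6.4 kcal/mol, both in electronic energy in the gas phase. With the starting basis set again, set against B3LYP-D3(BJ)/def2-SVP, PBE0-D3(BJ)/def2-SVP//B3LYP-D3(BJ)/def2-SVP raises the barrier, counted from the reactant at its lowest located minimum, by 3.3 kcal/mol, both in electronic energy in the gas phase. Two levels remain. For one of them, set against B3LYP-D3(BJ)/def2-SVP, ωB97M-V/def2-TZVP//B3LYP-D3(BJ)/def2-SVP raises the barrier, counted from the reactant at its lowest located minimum, by 3.8 kcal/mol, both in electronic energy in the gas phase. For the other, set against B3LYP-D3(BJ)/def2-SVP, ωB97X-D/def2-TZVP//B3LYP-D3(BJ)/def2-SVP raises the barrier, counted from the reactant at its lowest located minimum, by 4.2 kcal/mol, both in electronic energy in the gas phase.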